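Groups on the reacting atoms, straight from the drawing: each end of the three-atom chain carries one hydrogen, and the nitrile carbon carries a ring carbon flanked by two oxygens. The step as drawn: `[CH:3]#[N+:9][NH-:5].C1COC([C:8]#[N:1])O1>>C1COC([c:8]2[nH:5][n:9][cH:3][n:1]2)O1`. The step drawn here, read from left to right, is a 1,3-dipolar cycloaddition of a nitrile imine to a nitrile.

Left partner first. In `[CH:3]#[N+:9][NH-:5]` the chain runs C3, N9, N5. C3 has one hydrogen and is triple-bonded to N9. N9 carries the formal plus charge and has no hydrogen. N5 carries the formal minus charge and one hydrogen, and is singly bonded to N9. Right partner: `[N:1]#[C:8]C1OCCO1` is a five-membered ring of three carbons and two oxygens, with the cyano group on the carbon between the two oxygens. In that cyano group C8 is the carbon and N1 the nitrogen, triple-bonded to each other, and N1 has no other substituent. The ring carbon is the one neighbour of C8 beyond N1; the two ring oxygens are bonded to that carbon, and neither touches C8.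

Two bonds form: C3-N1 and N5-C8. C3 meets the nitrogen end of the cyano group, and N5 meets its carbon end. At the saddle point the reacting atoms C3, N9, N5, C8 and N1 form a ring of five atoms. C3-N9 and N1-C8 are drawn as triple bonds on the left and as ring bonds on the right. N9-N5 stays between its two nitrogens as a ring bond of the product. New in `[cH:3]1[n:9][nH:5][c:8](C2OCCO2)[n:1]1`: a triazole ring of two carbons and three nitrogens, free of formal charges, with a hydrogen on C3, a hydrogen on N5, and the oxygen ring on C8.

Counted from the separated molecules: electronic energies, gas phase, geometries from B3LYP-D3(BJ)/def2-SVP throughout. The barrier of this step: 8.6 kcal/mol at M06-2X/def2-TZVP; 7.0 kcal/mol at ωB97M-V/def2-TZVP; the move, -1.6 kcal/mol. That move has a median of -1.9 kcal/mol in its class (32 steps computed alike) and runs from -2.3 kcal/mol to -1.3 kcal/mol in eight of ten: this step lies inside that span. Add the class's median to a barrier at M06-2X/def2-TZVP: in eight of ten or more of these steps the sum lay within 0.6 kcal/mol of the barrier at ωB97M-V/def2-TZVP; on a next step of the class allow for as much. On this step itself 8.6 kcal/mol with the median added gives 6.7 kcal/mol, 0.3 kcal/mol from the 7.0 kcal/mol at ωB97M-V/def2-TZVP: within that allowance; taken as it is, the barrier at M06-2X/def2-TZVP misses that at ωB97M-V/def2-TZVP by 1.6 kcal/mol; this step is one of the 32 steps counted.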